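`COC(=O)C[C:8]#[N+:9][S-:5].C[C:4]#[C:1]C(F)(F)F>>COC(=O)C[c:8]1[n:9][s:5][c:4](C)[c:1]1C(F)(F)F`

`COC(OC)[C:8]#[N+:9][S-:5].C[C:4]#[C:1]C(F)(F)F>>COC(OC)[c:8]1[n:9][s:5][c:4](C)[c:1]1C(F)(F)F`

As drawn, from left to right, either reaction is a 1,3-dipolar cycloaddition of a nitrile sulfide to an alkyne.

One change separates the two drawings: the group on C8. In the (methoxycarbonyl)methyl member that group is a methylene carbon carrying a methyl ester; in the dimethoxymethyl member it is a single carbon carrying one hydrogen and two methoxy groups. Everything else in the drawings is identical.

Parts list, for later me. One molecule in each reaction is the nitrile sulfide: C8 triple-bonded to N9, with the formal positive charge on N9, and N9 bonded to S5, with the formal negative charge on S5. The other molecule, the same alkyne in both reactions, has C4 and C1 as the ends of its triple bond, a methyl group on C4 and a trifluoromethyl group on C1.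

Two bonds form, in both reactions: C8-C1 and S5-C4. Nothing is drawn as breaking; C8-N9 and C1-C4 both stay as bonds and end up inside the new ring.

Position of the changed group: directly on a reacting atom. C8 gains a bond to C1, and the group's attachment carbon is bonded straight to C8.

Each product is an isothiazole, a five-membered ring running C8, N9, S5, C4, C1, with the varied group on C8, the trifluoromethyl group on C1 and the methyl group on C4.

The geometries come from the gas phase for both media; the two barriers have the same kind of zero: the separated molecules; which barrier is the lower is said only for gaps over 1.0 kcal/mol; the barriers are given in electronic energy, all of them at B3LYP-D3(BJ)/def2-SVP.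

The (methoxycarbonyl)methyl member comes to a barrier of 3.2 kcal/mol in the gas phase, the dimethoxymethyl member to one of 2.3 kcal/mol; the gap, 0.9 kcal/mol, is too close to call.

In a conductor-like polarizable continuum model of toluene, the (methoxycarbonyl)methyl member has a barrier of 5.7 kcal/mol and the dimethoxymethyl member one of 4.1 kcal/mol; between the two lies a gap of 1.6 kcal/mol, the dimethoxymethyl member being the lower.

From the gas phase to the conductor-like model of toluene the (methoxycarbonyl)methyl member's barrier moves by +2.5 kcal/mol and the dimethoxymethyl member's by +1.8 kcal/mol; the gap, the dimethoxymethyl member's barrier less the (methoxycarbonyl)methyl member's, goes from -0.9 kcal/mol to -1.6 kcal/mol: a move of 0.7 kcal/mol.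

With 383 pairs of 291 reactions of this class counted, the same change of medium moves a barrier by 1.2 kcal/mol in the median and a pair's gap by 0.1 kcal/mol, sizes without sign; eight of ten gaps move by 0.3 kcal/mol or less; taken over the 134 pairs whose gap is called in the gas phase: the same order in the conductor-like model of toluene in 121, the other order in none, too close to call in 13; this pair is among those counted.

For a further pair of this class, the gap in the conductor-like model of toluene is estimated as the gap in the gas phase, plus or minus 0.3 kcal/mol in eight cases of ten; a single barrier is another matter: its median move, 1.2 kcal/mol, is at least twice the gap's, 0.1 kcal/mol; none of these numbers says how accurate the continuum model is.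

Here the gap moves by 0.7 kcal/mol, which is beyond the allowance of 0.3 kcal/mol; too close to call in the gas phase, the pair's order is called in the conductor-like model of toluene: the dimethoxymethyl member has the lower barrier.

How often such an estimate holds was counted on some computed cases of the class; for further cases it may hold less often.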